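The bonds that have to be made and broken are named by the labels of the reaction `Clc1ccccc1[C:2]1=[CH:1][CH2:8][N:9]=[N:5][CH2:6]1>>Clc1ccccc1[C:2]([CH:1]=[CH2:8])=[CH2:6].[N:9]#[N:5]`. Two bonds break, C8-N9 and C6-N5, and no pair of atoms that is unbonded in the reactant becomes bonded in the products; every remaining change is a change of bond order between neighbours. The reactant `Clc1ccccc1[C:2]1=[CH:1][CH2:8][N:9]=[N:5][CH2:6]1` is a six-membered ring of four carbon atoms and two nitrogen atoms. Going round it, C2 carries the ortho-chlorophenyl group and is double-bonded to C1, which carries one hydrogen. C1 is joined to the methylene carbon C8, and C8 is joined to N9. N9 is double-bonded to N5, N5 is joined to the other methylene carbon C6, and C6 is joined back to C2. The two nitrogen atoms are neighbours, and each has one ring carbon as its only other partner. The two bonds that break are exactly these links between nitrogen and carbon. With both of them broken, the nitrogen pair stands free as `[N:9]#[N:5]`, and N5-N9 rises to a triple bond. The four carbon atoms stay connected as an open chain, C6, C2, C1, C8, which is the diene `[CH2:8]=[CH:1][C:2](=[CH2:6])c1ccccc1Cl`. In this chain C8-C1 rises to a double bond and C2-C6 rises to a double bond, while C1-C2 drops to a single bond. The one carbon-carbon double bond in the middle of the chain is thus replaced by two at its ends. The ortho-chlorophenyl group stays on C2 throughout. The book-keeping on the drawn structures comes to three electron pairs: those of the two bonds that break and that of the ring double bond between carbon atoms.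

Energies are electronic, at B3LYP-D3(BJ)/def2-SVP; the barrier is counted from the minimum at the reactant end of the path; each number in a solvent rests on single points at the gas-phase geometries and is set against the gas phase; 0.5 kcal/mol or less counts as about the same. The calculation gives a barrier of 9.9 kcal/mol in the gas phase for the loss of dinitrogen from the ring. In acetonitrile the conductor-like model raises the barrier by 1.9 kcal/mol and SMD raises it by 2.6 kcal/mol. In toluene the conductor-like model raises the barrier by 1.0 kcal/mol and SMD raises it by 1.6 kcal/mol. In the conductor-like model the barrier comes out 0.9 kcal/mol higher in acetonitrile than in toluene. By charge is meant the IAO charge. The labelled atoms are the ring atoms C1, C2, C6, C8, N5 and N9 as drawn: C8-N9 and C6-N5 break, C8-C1 and C2-C6 rise to double bonds, N5-N9 rises to a triple bond, and C1-C2 drops to a single bond. Signs aside, the labelled atoms bear about as much charge at the transition state as at the reactant end of the path. In every 100 steps computed alike whose labelled atoms bear about as much charge, signs aside, at the transition state, acetonitrile in the conductor-like model lowers the barrier in 51, raises it in 16 and leaves it about the same in 33: this step belongs to the 16 with the higher barrier; in SMD acetonitrile raises this step's barrier.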